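`[Pd:4]([CH2:2][CH2:1]c1c(ccc(c1)C1/C(=C/c2ccc(cc2)OC)OC(C=1)=O)O)([Br:3])<-[C:5]1N(C=CN1c1c(cc(cc1C)C)C)c1c(C)cc(C)cc1C`

How high is the barrier for carrying H1 from C1 onto Pd4? The drawing sets out the step. `[Pd:4]([CH2:2][CH2:1]c1c(ccc(c1)C1/C(=C/c2ccc(cc2)OC)OC(C=1)=O)O)([Br:3])<-[C:5]1N(C=CN1c1c(cc(cc1C)C)C)c1c(C)cc(C)cc1C>>[PdH:4]<-1(<-[CH2:2]=[CH:1]1c1cc(ccc1O)C1/C(=C/c2ccc(cc2)OC)OC(C=1)=O)(<-[C:5]1N(C=CN1c1c(C)cc(cc1C)C)c1c(C)cc(cc1C)C)[Br:3]` The step is a beta-hydride elimination at palladium. At the start Pd4 bears a dimesityl imidazolylidene carbene and bromide, and the alkyl chain runs from Pd4 through C2 to C1, which bears a hydroxyaryl ring with a butenolide on it. Behind both geometries and energies stands OrbMol v2 (a neural network potential). The drawing leaves it out, but at the start H1 and C1 are already held by Pd4, an agostic contact. In the drawing Pd4-H1 forms while C1-H1 breaks; C1 joins Pd4 as part of the bound alkene. At the start C2 stands across Pd4 from C5, at the end the former H1 from Br3; rearranged forms were left out. This is a single step of the cycle, from a complex taken as formed.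

The forecast was made with a note on the starting form, the drawing and the kind of step in hand, and with no number. The forecaster began from the agostic contact, judged that much of the work was done before the climb, with no ligand to lose and no vacant site to open, and settled on a small barrier. C2 stood opposite the strongly donating carbene, which seemed to loosen the alkyl and let the C2-Pd4 bond turn readily into an olefin contact, while H1 was headed for the place opposite bromide, a weak partner that suited a hydride. The aryl on C1 looked likely to stabilise the new styrene-like olefin and weaken the C1-H1 bond, and a somewhat electron-poor benzylic centre was mistakenly taken to help hydride transfer, though an electron-poor carbon is a poorer hydride donor. The mesityl groups were taken to crowd the product slightly, offsetting part of that gain, and the remote butenolide and hydroxyl were set aside. Trading a strong agostic minimum for a hydride olefin complex pointed to a slightly uphill outcome, and the saddle point was pictured as fairly late, with Pd4-H1 almost a full hydride bond and C1-H1 well stretched.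

The calculation answers this forecast atom by atom. C1-H1 goes from 1.21 Å before the step to 1.61 Å in the transition state, and for C1-H1 in the transition state the guess came to 1.50 Å, 0.11 Å too short. Pd4-H1 goes from 1.57 Å at the transition state to 1.53 Å after the step, and the forecast of 1.59 Å for Pd4-H1 at the transition state turned out 0.02 Å too long. Pd4-C1 runs from 2.28 Å before the step to 2.24 Å in the transition structure. At the transition state Pd4-C2 comes to 2.12 Å; it is 2.01 Å before the step and 2.27 Å after the step, and at the transition state C2-C1 is 1.41 Å; it is 1.49 Å before the step and 1.36 Å after the step. Pd4-C5 goes from 2.10 Å before the step to 2.05 Å in the transition state and to 2.00 Å after the step, and Pd4-Br3 measures 2.50 Å in the transition structure, against 2.45 Å before the step and 2.55 Å after the step. The angle C1-H1-Pd4 is 89° at the saddle and 69° after the step.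

OrbMol v2 imitates ωB97M-V/def2-TZVPD, and a small network trained at this level on like steps corrected the electronic energies. Electronic energies contain no zero-point energy, while a hydrogen moves in this step. Values are gas-phase electronic energy, measured from the starting minimum. The step meets a 1.4 kcal/mol barrier. The path started from a single initial conformer. The guess for the barrier, 4.5 kcal/mol, ended up 3.1 kcal/mol too high. The end lies 3.2 kcal/mol below the start, and the forecast of 2.0 kcal/mol for end minus start lay 5.2 kcal/mol too high. One barrier of the step, forward or back, lies near the method's error.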